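`C[C:8](N)=[CH2:1].C[NH:6][CH:2]=O`

Notes on one step, starting from the ring of four reacting atoms at the saddle point, C8, C1, C2 and N6, in this reaction: `C[C:8](N)=[CH2:1].C[NH:6][CH:2]=O>>C[C@:8](N)([CH2:1][CH:2]=O)[NH:6]C`. A carbon-carbon bond forms, a carbon-nitrogen bond forms, a carbon-nitrogen bond breaks and a carbon-carbon double bond becomes a single bond: this step and the other members of its class, steps that start from two molecules, taken from a public data set and computed anew, share this pattern of bonds. Membership goes by the changing bonds and by which of them share an atom, not by what else the molecules bear; the largest member has 10 non-hydrogen atoms.

One partner is an enamine. Its double bond joins C8 to the methylene carbon C1, which bears two hydrogens. C8 carries a methyl group and a primary amino group, with the amino nitrogen sitting directly on the alkene carbon. The other partner is a formamide: C2 is the formyl carbon, with one hydrogen, a double bond to oxygen and a single bond to N6. N6 bears a methyl group and one hydrogen. The reacting bonds are the double bond of the enamine and the single bond between N6 and C2. C2-C1 forms at the methylene end, and N6-C8 forms at the carbon that carries the methyl and amino groups. N6-C2 breaks, and C8-C1 drops to a single bond. In the product, C1 is a methylene link between C8 and C2, which is now an aldehyde carbon. N6 is now a secondary amine nitrogen. C8 is a saturated carbon with four different groups, drawn as a single stereocentre.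

Measured from the separated molecules, the two barriers share one level, B3LYP-D3(BJ)/def2-SVP in the gas phase, which also gave geometries and harmonic frequencies; in this class two molecules meet at the saddle point. A barrier with zero-point energy is the electronic barrier plus the change in the energy that vibrations retain at absolute zero. This step has an electronic barrier of 40.7 kcal/mol; with zero-point energy it stands at 42.2 kcal/mol: a correction of +1.5 kcal/mol. Over 210 counted steps of the class: a median correction of +1.1 kcal/mol, +0.3 kcal/mol to +1.9 kcal/mol for four in five; this step's correction lies inside that range. An estimate for a further step of the class: its electronic barrier and 1.1 kcal/mol on top, give or take 0.8 kcal/mol; at least four counted steps in five bear that out. Here: 40.7 kcal/mol plus 1.1 kcal/mol makes 41.8 kcal/mol, against 42.2 kcal/mol computed: 0.4 kcal/mol apart, inside the margin.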